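The reactant `C/[CH:3]=[C:4](\[NH2:8])[C:2]1(O)OO1` carries four groups worth locating. C3 is an alkene carbon bearing a methyl group and one hydrogen. C4, its partner in the double bond, bears the amino nitrogen N8 and the carbon C2. C2 belongs to a three-membered ring with two oxygen atoms and also holds a hydroxyl group. In the product `C[CH:3]([C-:4]=[NH2+:8])[C:2]1(O)OO1` the same small ring, still closed and still with its hydroxyl group, sits on C3. The whole step reads `C/[CH:3]=[C:4](\[NH2:8])[C:2]1(O)OO1>>C[CH:3]([C-:4]=[NH2+:8])[C:2]1(O)OO1`. The bond C2-C3 forms and the bond C2-C4 breaks, so C2 moves from one alkene carbon to its neighbour. As drawn, C3 ends with four single bonds, while C4 keeps only C3 and N8 as neighbours, becomes doubly bonded to N8 and is written with a negative formal charge beside a positive one on N8.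

The forecaster pictured the product as a carbon with only two substituents, supported by the lone pair of the amino nitrogen. The forecaster reasoned that the reverse shift should be very easy, so that the forward step should cost a great deal of energy. It reasoned that the amino group would soften this cost and that C2 should be a reasonable migrating group, and it expected the barrier to remain high all the same. The forecaster argued that a step so costly should have a late transition state. The forecaster thought that the bond to the carbon being left would begin to stretch before the new bond is made, so that C2-C4 would change before C2-C3. It expected a smooth passage over one bridged saddle, with a single stage and no resting point on the way.

Two conventions are needed for following the path. For the energies, barriers are counted from the minimum at the reactant end of the path; unless something else is named they are given in electronic energy, in the gas phase, at B3LYP-D3(BJ)/def2-SVP. For the bonds, by bond order is meant the Wiberg bond order in the IAO basis, by charge the IAO charge.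

The place to look at the reactant end of the bond-changing stretch is the triangle of C2, C3 and C4, and the distance of C2 from each of the two other carbons. 3% into the stretch of the path in which the bonds change, the electronic energy at B3LYP-D3(BJ)/def2-SVP in the gas phase stands at 49.8 kcal/mol above the minimum at the reactant end of the path; C2-C3 is 2.12 Å long (bond order 0.11), C2-C4 is 1.51 Å long (0.96).

The next thing to watch is the top of the profile, where C2 bridges both carbons. The saddle point corresponds to a barrier in electronic energy above the minimum at the reactant end of the path at B3LYP-D3(BJ)/def2-SVP in the gas phase that comes to 74.4 kcal/mol. A single-point energy on the same geometry yields a barrier in electronic energy above the minimum at the reactant end of the path at ωB97M-V/def2-TZVP//B3LYP-D3(BJ)/def2-SVP in the gas phase that comes to 73.6 kcal/mol. Against the path's own value, the blind forecast of 55.0 kcal/mol for the barrier in electronic energy above the minimum at the reactant end of the path at B3LYP-D3(BJ)/def2-SVP in the gas phase lies 19.4 kcal/mol under the calculated value. As to its location, the transition state lies at 53% of the stretch of the path in which the bonds change. The blind forecast that the transition state would be late does not hold: judged by how far the bond changes have come, the transition state is central.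

How do the two bonds of C2 share the work? C2-C3 is half changed at 50% of the stretch of the path in which the bonds change, and C2-C4 is half changed at 56% of that stretch. Turning to the sequence: the blind forecast that C2-C4 would change before C2-C3 along the path has the numbers leaning against it: they put C2-C3 ahead, though not by enough on every measure for a firm call. Regarding the form of the profile, the forecast that the path would run in one stage holds: the path has a single stage.

What remains is the product end of the stretch, where the same two distances from C2 are to be read again. 100% into the stretch of the path in which the bonds change, the electronic energy at B3LYP-D3(BJ)/def2-SVP in the gas phase stands at 50.4 kcal/mol above the minimum at the reactant end of the path; C2-C3 is 1.58 Å long (bond order 0.89), C2-C4 is 2.16 Å long (0.07).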